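`C/[C:7](=[CH:8]/N)[CH:9](O)[CH:2]=O`

Let us start with the bonds. C2-C8 forms and C9-C2 breaks, and that is the whole traffic in sigma bonds. Here is the starting material with its labels, `C/[C:7](=[CH:8]/N)[CH:9](O)[CH:2]=O`. The formyl carbon C2 hangs on C9, the carbon that also carries the hydroxyl group. C9 is joined to C7, which bears the methyl group, and C7 is doubly bonded to C8, the carbon with the amino group. In the product, `C/[C:7]([CH:8](N)[CH:2]=O)=[CH:9]\O`, the formyl group stands on C8 beside the amino group. C7-C8 drops to a single bond. C9-C7 rises to a double bond. So the formyl group walks from one end of a three-carbon unit to the other, and the double bond moves the opposite way.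

At the saddle point the reacting atoms C2, C9, C7 and C8 form a ring of four atoms. We located that saddle point, and the minima on both sides of it, at B3LYP-D3(BJ)/def2-SVP in the gas phase. How high is the climb for a formyl group that has to bridge C9 and C8 in this way? And how far does the answer differ once we keep the geometries and change the level?

Before we write any energy on the board, our convention: barriers are counted from the minimum at the reactant end of the path; unless something else is named they are given in electronic energy, in the gas phase, at B3LYP-D3(BJ)/def2-SVP.

For the climb itself the calculation finds a 62.6 kcal/mol barrier in electronic energy above the minimum at the reactant end of the path at B3LYP-D3(BJ)/def2-SVP in the gas phase. Across the step we get a reaction energy in electronic energy between the minima at the two ends of the path at B3LYP-D3(BJ)/def2-SVP in the gas phase that comes to 3.4 kcal/mol.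

Now we keep every structure as it stands on the board and go down our list, one entry after another. We begin with a 63.3 kcal/mol barrier in electronic energy above the minimum at the reactant end of the path at B3LYP/def2-SVP//B3LYP-D3(BJ)/def2-SVP in the gas phase. For the comparison, in electronic energy in the gas phase, the change from B3LYP-D3(BJ)/def2-SVP to B3LYP/def2-SVP//B3LYP-D3(BJ)/def2-SVP moves the barrier, counted from the minimum at the reactant end of the path, by 0.7 kcal/mol, which counts as about the same.

Next on the board is a 63.1 kcal/mol barrier in electronic energy above the minimum at the reactant end of the path at M06-2X/def2-TZVP//B3LYP-D3(BJ)/def2-SVP in the gas phase. Here, in electronic energy in the gas phase, the change from B3LYP-D3(BJ)/def2-SVP to M06-2X/def2-TZVP//B3LYP-D3(BJ)/def2-SVP moves the barrier, counted from the minimum at the reactant end of the path, by 0.6 kcal/mol, which counts as about the same. For the two ends of the path this gives a reaction energy in electronic energy between the minima at the two ends of the path at M06-2X/def2-TZVP//B3LYP-D3(BJ)/def2-SVP in the gas phase that comes to 3.1 kcal/mol.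

The remaining entry yields a 64.8 kcal/mol barrier in electronic energy above the minimum at the reactant end of the path at ωB97M-V/def2-TZVP//B3LYP-D3(BJ)/def2-SVP in the gas phase, along with a reaction energy in electronic energy between the minima at the two ends of the path at ωB97M-V/def2-TZVP//B3LYP-D3(BJ)/def2-SVP in the gas phase that comes to 2.9 kcal/mol. As for the shift, in electronic energy in the gas phase, the change from B3LYP-D3(BJ)/def2-SVP to ωB97M-V/def2-TZVP//B3LYP-D3(BJ)/def2-SVP raises the barrier, counted from the minimum at the reactant end of the path, by 2.3 kcal/mol.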